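What did the forecaster have to go on? The drawn reactant `C=[N:3][CH:4](N)[NH:5][CH2:2]O`, the two drawn products `[H]/[N:5]=[CH:4]\N` and `C=[N:3][CH2:2]O`, the names of the bonds that change, and the method. No geometry, no energy and no bond order lay before it.

What do the drawings alone say? In the reactant C4 carries N3, N5 and an amino group, and N5 carries C2, the carbon with the hydroxyl group. In the products C2 sits on N3. C2-N3 forms, C2-N5 breaks and C4-N3 breaks. C4-N5 rises to a double bond. The four labelled atoms make a ring of four at the saddle point.

How high did the forecaster put the barrier? The forecaster reasoned that the lone pair of N3 would have to reach C2 at a poor angle inside so small a ring. It argued that two bonds break while only one forms, so the barrier should be high. It thought that the lone pairs of the amino group and of the hydroxyl group would support positive character on C4 and C2, and that this help should keep the barrier from going higher.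

What lengths did it have in mind? The forecaster pictured both partial bonds to N3 as long and roughly balanced. It expected the breaking bond to be somewhat the shorter of the two, since N3 would give up C4 gradually while capturing C2. The forecaster judged the four-centre arrangement symmetric in look, so it expected a central transition state.

What must be known next is the geometry at the saddle point. There the calculation gives C2-N3 at 2.12 Å and C2-N5 at 2.35 Å and C4-N3 at 1.52 Å at the transition state. Of the two contacts of C2, C2-N3 at the transition state, 2.12 Å, is shorter than C2-N5, 2.35 Å.

Lengths alone do not tell how far each bond has changed, and for that a definition is needed: the bond orders are of Wiberg's kind, in the IAO basis and the charges are IAO charges, at B3LYP-D3(BJ)/def2-SVP on the data set's geometries. On that measure the calculation finds a C2-N3 bond order of 0.37 at the transition state and a C4-N3 bond order of 0.85. For the two breaking bonds, the bond order of C2-N5 at the transition state, 0.35, is smaller than that of C4-N3, 0.85. As shares of the whole change: C2-N5 stands at 66% of its change in bond order at the transition state, C2-N3 stands at 35% of its change in bond order, and C4-N3 stands at 12% of its change in bond order. Across the set, on average the three forming and breaking bonds stand at 38% of their change in bond order.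

Where does the charge lie? The calculation puts a charge of -0.63 e on N5 and a charge of 0.21 e on C4.

Now the energies, and before them their convention: what follows is electronic energy at B3LYP-D3/TZVP in the gas phase wherever nothing else is named, with each barrier counted from the reactant as the data set optimised it on its own. The RGD1 data set gives the energies, at B3LYP-D3/TZVP; ours, on the set's geometries, are the bond orders and charges, at B3LYP-D3(BJ)/def2-SVP; the set assigned the saddle point to this reaction with a trained classifier, and it reports no path followed from it at a DFT level. For the forward climb the calculation gives a barrier in electronic energy at B3LYP-D3/TZVP in the gas phase (above the reactant as the data set optimised it on its own) that comes to 74.0 kcal/mol. Between the two sides it gives a reaction energy of 8.2 kcal/mol in electronic energy at B3LYP-D3/TZVP in the gas phase (between the molecules of the two sides, each as the data set optimised it on its own). For the way back it gives a reverse barrier in electronic energy at B3LYP-D3/TZVP in the gas phase (above the separate products, each as the data set optimised it on its own) that comes to 65.8 kcal/mol.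

What became of each item? On the forming bond: the blind forecast of 2.02 Å for C2-N3 at the transition state was 0.10 Å too short, which counts as a hit. On the breaking bond at C4: the forecast of 1.92 Å for C4-N3 was 0.40 Å too long. On the place of the saddle point: the blind forecast that the transition state would be central does not hold: the transition state is early. On the barrier: the blind forecast of 46.0 kcal/mol for the barrier in electronic energy at B3LYP-D3/TZVP in the gas phase (above the reactant as the data set optimised it on its own) was 28.0 kcal/mol too low.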